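As drawn, the reaction `c1coc([C:6]([CH:3]=[CH2:7])=[O:9])c1.C1C[CH:4]=[CH:5]O1>>c1coc([C:6]2=[CH:3][CH2:7][C@@H:5]3OCC[C@@H:4]3[O:9]2)c1` has a furan ring on the carbonyl carbon C6 of the left-hand reactant, next to the vinyl carbons C3 and C7, while the alkene carbons of the right-hand reactant carry a ring oxygen on C5 and a ring methylene on C4. As drawn, from left to right, this step is a hetero-Diels-Alder reaction of a heterodiene with an alkene. The heterodiene is the vinyl ketone `[CH2:7]=[CH:3][C:6](=[O:9])c1ccco1`, a chain O9, C6, C3, C7 with C6-O9 and C7-C3 as its double bonds. The alkene is the cyclic enol ether `[CH:4]1=[CH:5]OCC1`, a five-membered ring with one oxygen. The product `[CH:3]1=[C:6](c2ccco2)[O:9][C@H:4]2CCO[C@H:5]2[CH2:7]1` has two fused rings beside the furan. Two bonds form, C7-C5 and O9-C4. They close a six-membered ring of O9, C6, C3, C7, C5 and C4, which shares C5-C4 with the five-membered ring. C6-O9, C7-C3 and C5-C4 each drop to a single bond, and C3-C6 rises to a double bond. C7 is a methylene between C3 and C5 in the product, and C4 and C5 are drawn as stereocentres, each with one hydrogen. A reaction energy is the difference between the separate, relaxed molecules of the two sides; one set of geometries, optimised at B3LYP-D3(BJ)/def2-SVP, serves both levels; the comparison is of electronic energies in the gas phase. The reaction energy of this step is -22.9 kcal/mol at B3LYP/def2-SVP, -29.7 kcal/mol at B3LYP-D3(BJ)/def2-SVP: a shift of -6.8 kcal/mol. Over 174 counted steps of this class, the median shift is -6.8 kcal/mol, with eight of ten between -8.8 kcal/mol and -5.6 kcal/mol; this step is among those counted and lies inside that span. With a further step of this class in hand, the class's rule gives that step's reaction energy at B3LYP-D3(BJ)/def2-SVP as the one at B3LYP/def2-SVP less 6.8 kcal/mol, usually to within 2.0 kcal/mol, as far as that span reaches from the median; it is the shift's spread that the margin measures: how near either level comes to the true value is another matter. On this step -22.9 kcal/mol less 6.8 kcal/mol gives -29.7 kcal/mol, which is the value computed at B3LYP-D3(BJ)/def2-SVP to the tenth.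

How often such an estimate holds was counted on some computed cases of the class; for further cases it may hold less often.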